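Which groups sit on or next to the reacting atoms? The step is drawn as `Fc1cccc(/[CH:4]=[CH:1]\[CH2:8][N:2]=[N+:3]=[N-:6])c1>>Fc1cccc([C@@H:4]([N:6]=[N+:3]=[N-:2])[CH:1]=[CH2:8])c1`.

The step drawn here, read from left to right, is a [3,3]-sigmatropic shift of an allylic azide (Winstein rearrangement).

What is the molecule on the left? It is an allylic azide built on the three-carbon chain C4, C1, C8, with a double bond between C4 and C1. C4 carries one hydrogen and a benzene ring, and the ring has a fluorine meta to C4. C1 carries one hydrogen. C8 is a methylene carbon and carries the azide through N2. The ring and C8 are drawn cis across the double bond. The azide runs N2, N3, N6, with a formal positive charge on N3 and a formal negative charge on the free end, N6.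

What is the molecule on the right? It is an isomer of the reactant and again an azide. C4 carries the benzene ring, one hydrogen, N6 and C1: four different groups, and the drawing fixes its configuration as a stereocentre. C1 and C8 make up a vinyl group, with two hydrogens on C8. The azide runs N6, N3, N2, and the formal negative charge stands on N2, its free end.

Which bonds are new, and which are gone? N6-C4 forms. N2-C8 breaks. C8-C1 rises to a double bond. C1-C4 drops to a single bond.

The comparison is of electronic energies in the gas phase; one set of geometries, optimised at B3LYP-D3(BJ)/def2-SVP, serves both levels; reaction energies are differences between the reactant and the product, each at its lowest located minimum. This step's reaction energy reads 2.7 kcal/mol at B3LYP-D3(BJ)/def2-SVP and 0.2 kcal/mol at ωB97M-V/def2-TZVP: a shift of -2.5 kcal/mol. Within the class, over 108 counted steps, the same change of level shifts the reaction energy by -1.6 kcal/mol in the median, by -2.5 kcal/mol to -0.5 kcal/mol in eight of ten; among those counted, this step lies at the lower end of that span. Given a further step of the class, take 1.6 kcal/mol off the value at B3LYP-D3(BJ)/def2-SVP, and the result estimates that step's reaction energy at ωB97M-V/def2-TZVP, with a margin of 1.1 kcal/mol, as far as that span reaches from the median; the margin tells how well the one level can stand in for the other in this class, not how accurate either is. On this step: 2.7 kcal/mol less 1.6 kcal/mol gives 1.1 kcal/mol; the value computed at ωB97M-V/def2-TZVP is 0.2 kcal/mol, a gap of 0.9 kcal/mol, inside the margin.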